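Let us write the reaction on the board and name its bonds: `c1n[cH:9][n:5][n:7][cH:8]1.CO[C:3]#[CH:2]>>CO[c:3]1[cH:8]cn[cH:9][cH:2]1.[N:7]#[N:5]`. C8-C3 and C9-C2 are the two new carbon-carbon bonds, and C8-N7 and N5-C9 are the two bonds that break.

Look at what this does to the six-membered ring of `c1[cH:8][n:7][n:5][cH:9]n1`. C8 and C9 stand opposite each other in that ring. Between them lie N5 and N7 on one side, and a ring carbon and a ring nitrogen on the other. The alkyne `[CH:2]#[C:3]OC` brings C3, which carries the methoxy group, and C2, which carries a hydrogen. C3 joins C8 and C2 joins C9, so a new six-membered ring closes with the methoxy group on C3. N7 and N5 stay bonded to each other and leave the ring as `N#N`, and what remains is `CO[c:3]1[cH:8]cn[cH:9][cH:2]1`. C3-C2 is drawn as a triple bond in the alkyne and as a ring bond in the product.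

The step drawn here, read from left to right, is a Diels-Alder reaction of a triazine or pyridazine with an alkyne in which dinitrogen leaves in the same kinetic step.

From the saddle point the path followed at this level leads down to the aromatic ring and dinitrogen and passes the bicyclic adduct's geometry without stopping at a minimum.

We have one set of structures for this step. The saddle point and the minima on both sides are optimised at B3LYP-D3(BJ)/def2-SVP, and every other level is a single point on those structures. Two other levels are on the board, PBE0-D3(BJ)/def2-TZVP and ωB97X-D/6-311+G(d,p). What does going to each of them do to the barrier? And how high is the barrier at each level?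

Unless something else is named, an energy here is an electronic energy at B3LYP-D3(BJ)/def2-SVP in the gas phase and a barrier is counted from the separated molecules.

We take PBE0-D3(BJ)/def2-TZVP to begin with. Set against B3LYP-D3(BJ)/def2-SVP, PBE0-D3(BJ)/def2-TZVP//B3LYP-D3(BJ)/def2-SVP moves the barrier, counted from the separated molecules, by 0.9 kcal/mol: the two values count as about the same; both barriers are in electronic energy in the gas phase.

Now we turn to ωB97X-D/6-311+G(d,p). Set against B3LYP-D3(BJ)/def2-SVP, ωB97X-D/6-311+G(d,p)//B3LYP-D3(BJ)/def2-SVP raises the barrier, counted from the separated molecules, by 4.8 kcal/mol; both barriers are in electronic energy in the gas phase.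

With both shifts on the board, we write out the barriers themselves, beginning with the level of the structures. Keeping the structures of the saddle point and of the minima on both sides as B3LYP-D3(BJ)/def2-SVP gave them, the barrier in electronic energy above the separated molecules in the gas phase is 19.3 kcal/mol at B3LYP-D3(BJ)/def2-SVP, 18.4 kcal/mol at PBE0-D3(BJ)/def2-TZVP and 24.1 kcal/mol at ωB97X-D/6-311+G(d,p).

One question remains for the board: what energy separates the two sides of the reaction as drawn? The calculation gives a -110.2 kcal/mol reaction energy at B3LYP-D3(BJ)/def2-SVP in the gas phase, in electronic energy, between the separate, relaxed molecules of the two sides. Beside it we write a -110.6 kcal/mol reaction energy at PBE0-D3(BJ)/def2-TZVP//B3LYP-D3(BJ)/def2-SVP in the gas phase, in electronic energy, between the separate, relaxed molecules of the two sides. The remaining figure is a -111.5 kcal/mol reaction energy at ωB97X-D/6-311+G(d,p)//B3LYP-D3(BJ)/def2-SVP in the gas phase, in electronic energy, between the separate, relaxed molecules of the two sides.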